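What sits on the reacting atoms of this step, and next to them? Start from the drawing: `C[S@@:1](=[O:4])[C:9](C)(C)[CH2:8]CC1CC1>>C[S:1][OH:4].C[C:9](C)=[CH:8]CC1CC1`. The step drawn here, read from left to right, is a sulfoxide syn elimination.

Look first at the sulfur. You find S1 carrying a methyl group, the oxygen O4 and the carbon C9, and it is drawn as a stereocentre. What is on C9? Two methyl groups, and next to them C8. That neighbour is a methylene carbon: it has H8, a second hydrogen and a cyclopropylmethyl group.

Now, which bonds change? H8 passes from C8 to O4, so H8-C8 breaks and H8-O4 forms. C9-S1 breaks as well, and the reactant comes apart into two molecules. C8-C9 rises to a double bond. The sulfur-oxygen bond is drawn double in the reactant and single in the sulfur product.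

And what do you have at the end? On one side stands the sulfenic acid `CSO`, with the methyl group on sulfur and the new hydrogen on oxygen. On the other stands the alkene `C[C:9](C)=[CH:8]CC1CC1`, which has both methyl groups on C9 and the cyclopropylmethyl group on C8.

A solvent model enters by single points alone, on the geometries optimised in the gas phase; the zero of every barrier is the reactant at its lowest located minimum; one level serves throughout, B3LYP-D3(BJ)/def2-SVP, and the energies are electronic. For this step the calculation gives a barrier of 21.1 kcal/mol in the gas phase and of 23.3 kcal/mol in a conductor-like polarizable continuum model of acetonitrile; that makes a shift of +2.2 kcal/mol. Among the steps counted for the class, 127 in all, the barrier shifts by a median of +2.0 kcal/mol, in eight of ten steps by +0.8 kcal/mol to +3.0 kcal/mol; this step, itself not counted, lies within that span. Should a further step of the class come up, the barrier in the conductor-like model of acetonitrile is estimated as the one in the gas phase plus 2.0 kcal/mol, plus or minus 1.2 kcal/mol (so far does the span reach from its median); what the margin covers is the shift's spread among the counted steps, not a model's error; the margin of this class is larger than half of its median shift (1.2 kcal/mol against 2.0 kcal/mol): in eight of ten counted steps the barrier shifts the same way, by +0.8 kcal/mol at one end and +3.0 kcal/mol at the other, so the class gives the direction and not the size. On the present step 21.1 kcal/mol plus 2.0 kcal/mol comes out at 23.1 kcal/mol, and the calculation in the conductor-like model of acetonitrile has 23.3 kcal/mol, so that 0.2 kcal/mol lies between the two, inside the margin; had nothing been added, 2.2 kcal/mol would lie between the two. With the geometries unchanged, a better level, ωB97M-V/def2-TZVP, gives this step a gas-phase barrier of 34.9 kcal/mol.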